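An acetyl group, a methyl group and a difluoromethyl group sit on the three nitrogens of one partner, and a methoxy group sits on one carbon of the alkyne: `CC(=O)[N-:5]/[N+:8](C)=[N:9]/C(F)F.CO[C:3]#[CH:4]>>CO[C:3]1=[CH:4][N:5](C(C)=O)[N:8](C)[N:9]1C(F)F`.

The step drawn here, read from left to right, is a 1,3-dipolar cycloaddition of an azimine to an alkyne.

Take the azimine, `CC(=O)[N-:5]/[N+:8](C)=[N:9]/C(F)F`, from left to right. N5 carries the acetyl group and the formal negative charge. N8, in the middle of the chain, carries the methyl group and the formal positive charge. N9 carries the difluoromethyl group, whose carbon bears two fluorines and one hydrogen, and is drawn with a double bond to N8. N5 is joined to N8 by a single bond. The two ends of this chain of three nitrogens are N5 and N9.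

The partner, `CO[C:3]#[CH:4]`, has a methoxy group on C3, a hydrogen on C4, and the triple bond C3-C4 between them.

Each end of the nitrogen chain meets one end of the triple bond. N9, the nitrogen with the difluoromethyl group, meets C3, the carbon with the methoxy group, and N9-C3 forms. N5, the nitrogen with the acetyl group, meets C4, the carbon with the hydrogen, and N5-C4 forms. N9-N8 drops to a single bond. C3-C4 is drawn as a double bond in the product.

What is new in the product, `CO[C:3]1=[CH:4][N:5](C(C)=O)[N:8](C)[N:9]1C(F)F`, is a five-membered ring of C3, C4, N5, N8 and N9, and it carries no formal charges.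

Geometries from B3LYP-D3(BJ)/def2-SVP; on them electronic energies in the gas phase, barriers from the separated molecules.

At B3LYP-D3(BJ)/def2-SVP this step's barrier is 6.4 kcal/mol, at ωB97M-V/def2-TZVP 12.2 kcal/mol: a move by +5.8 kcal/mol.

The class's own record, 255 steps computed alike: a median move of +6.0 kcal/mol, eight of ten from +3.8 kcal/mol to +7.3 kcal/mol: this step lies inside that span.

The barrier at B3LYP-D3(BJ)/def2-SVP with the class's median added came within 2.2 kcal/mol of the barrier at ωB97M-V/def2-TZVP in eight of ten or more of these steps: allow for as much on a next step of the class.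

Tried on this step: 12.4 kcal/mol expected, 12.2 kcal/mol found at ωB97M-V/def2-TZVP: off by 0.2 kcal/mol, inside the allowance.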